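`CO[C:7]1=[N:4][C@H:5](C2OCCO2)[CH2:6]1>>CO[C:7](/[N:4]=[CH:5]/C1OCCO1)=[CH2:6]`

`CO[C:7]1=[N:4][C@H:5](c2cc(F)cc(F)c2)[CH2:6]1>>CO[C:7](/[N:4]=[CH:5]/c1cc(F)cc(F)c1)=[CH2:6]`

As drawn, from left to right, either reaction is a four-electron ring opening of a 1-azetine.

One thing separates the two reactants: the group on C5, which is the 1,3-dioxolan-2-yl group in the 1,3-dioxolan-2-yl member and the 3,5-difluorophenyl group in the 3,5-difluorophenyl member. In the 1,3-dioxolan-2-yl member that group is a saturated five-membered ring with two oxygen atoms, attached through the carbon between them; in the 3,5-difluorophenyl member it is a benzene ring with two fluorine atoms, each meta to the point of attachment. Both reactants are built on a four-membered ring of one nitrogen and three carbons. Around that ring run C7, N4, C5 and C6: C7 carries a methoxy group and is double-bonded to N4, C6 is a methylene carbon, and C5 is a stereocentre with one hydrogen. In both reactions one bond breaks, C6-C5, and no bond forms. C6-C7 rises to a double bond, N4-C5 rises to a double bond, and C7-N4 drops to a single bond. The changed group thus sits directly on a reacting atom, one that loses a bond. Each product is an open chain of C6, C7, N4 and C5, in that order, with the methoxy group on C7 and the changed group on C5, which has ceased to be a stereocentre.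

No structure is optimised anew for the other kind of energy: geometries and harmonic frequencies are those of B3LYP-D3(BJ)/def2-SVP; at 1.0 kcal/mol or less a gap counts as too close to call; the barriers are told at B3LYP-D3(BJ)/def2-SVP, in the gas phase, all of them; the two barriers have one kind of zero: the reactant at its lowest located minimum; 298.15 K and 1 atm, ideal gas, are the conditions of the free energies.

In electronic energy the barrier is 38.1 kcal/mol for the 1,3-dioxolan-2-yl member and 29.5 kcal/mol for the 3,5-difluorophenyl member; between the two lies a gap of 8.6 kcal/mol, the 3,5-difluorophenyl member being the lower.

The 1,3-dioxolan-2-yl member comes to a barrier of 35.6 kcal/mol in free energy, the 3,5-difluorophenyl member to one of 28.1 kcal/mol: the two lie 7.5 kcal/mol apart, and the 3,5-difluorophenyl member has the lower barrier.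

With the change of the kind of energy the 1,3-dioxolan-2-yl member's barrier moves by -2.5 kcal/mol and the 3,5-difluorophenyl member's by -1.4 kcal/mol: the gap (the 3,5-difluorophenyl member's barrier less the 1,3-dioxolan-2-yl member's) goes from -8.6 kcal/mol to -7.5 kcal/mol and so moves by 1.1 kcal/mol.

Taking the counted pairs of the class together, 399 pairs of 336 reactions, the sizes of the moves have these medians: 1.6 kcal/mol for a barrier, 0.3 kcal/mol for a gap; for eight of ten gaps the move is 0.7 kcal/mol or less; among the 266 pairs with a called gap in electronic energy the order is the same in free energy for 251, the other way round for none and too close to call for 15; this pair is one of those counted.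

If a further pair of this class is in question, take the gap in electronic energy as the estimate of the gap in free energy, usually to within 0.7 kcal/mol; against a gap's 0.3 kcal/mol, a barrier's own median move is 1.6 kcal/mol: twice as much or more; what is counted is how the change of the kind of energy carries through a pair, not the error of the harmonic treatment.

Worked on this pair: a move of 1.1 kcal/mol, beyond the 0.7 kcal/mol that eight of ten keep; and the order stands: the lower barrier is the 3,5-difluorophenyl member's in electronic energy and in free energy.

How often such an estimate holds was counted on some computed cases of the class; for further cases it may hold less often.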